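Let us begin with what the forecaster could see and what it could not. It has the drawn structures, the bonds that change, the level, the medium and the question; it has no number from the calculation. We put the same reaction on the board: `[CH2:2]=[O+:4][O-:1].FC(F)(F)C(F)(F)[CH:9]=[CH2:7]>>FC(F)(F)C(F)(F)[C@@H:9]1[O:1][O:4][CH2:2][CH2:7]1`. As drawn, from left to right, this step is a 1,3-dipolar cycloaddition of a carbonyl oxide to an alkene. Partner A is `[CH2:2]=[O+:4][O-:1]`, which bears O1, C2 and O4, and partner B is `[CH2:7]=[CH:9]C(F)(F)C(F)(F)F`, which bears C7 and C9.

Let us read the drawing together, slowly, before anybody reaches for an energy. In partner A, O4 carries the formal positive charge and O1 the formal negative charge, and C2 is joined to O4 by a double bond. In partner B, C7 is the terminal methylene end of the double bond, and C9 bears the pentafluoroethyl group. On the left of the arrow, nothing joins the two partners; on the right, they share one ring. Two bonds form, C2-C7 and O1-C9. As drawn, C2-O4 and C7-C9 each drop to a single bond in the same step. The product holds a five-membered ring with two adjacent oxygens, and the pentafluoroethyl group stays on a ring carbon that is bonded to an oxygen.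

Now we follow the forecaster from that drawing. The forecaster reasoned that O1 should be the nucleophilic end of the dipole and C2 the electrophilic end. The forecaster thought that the pentafluoroethyl group would pull electron density out of the double bond. It concluded that C9 should accept O1 and that C7 should be a reasonable site for C2, but as a reading of polarity this is probably mistaken, since such a group usually makes the terminal carbon, C7, the more electrophilic end. The forecaster inferred that such an addition should be fast, and that the barrier above the complex of the two partners should match. The forecaster reasoned that the two pi systems should be disturbed only slightly as bonding begins. It concluded that the transition state should sit early. The forecaster expected the two forming bonds to differ in length. It reasoned that the contact at the small oxygen O1 should be the shorter one. It thought that C2-C7 should stay the longer contact, since it joins two larger carbons.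

With that on the board, we turn to the calculation. What follows is free energy (harmonic, 1 atm) at ωB97X-D/def2-TZVP on geometries from B3LYP-D3(BJ)/def2-SVP in the gas phase wherever nothing else is named, with each barrier counted from the complex of the two partners. We start with the form of the path. The path runs in one stage. The height of the climb comes next, and we write the levels side by side. On the geometries optimised at B3LYP-D3(BJ)/def2-SVP, the saddle point's and those of the minima on both sides, the barrier in free energy (harmonic, 1 atm) above the complex of the two partners in the gas phase comes to 4.1 kcal/mol at B3LYP-D3(BJ)/def2-SVP, 6.1 kcal/mol at M06-2X/6-311+G(d,p), 6.6 kcal/mol at M06-2X/def2-TZVP, 5.5 kcal/mol at ωB97X-D/def2-SVP and 7.1 kcal/mol at ωB97X-D/def2-TZVP. The blind forecast of 8.0 kcal/mol for the barrier in free energy (harmonic, 1 atm) above the complex of the two partners at ωB97X-D/def2-TZVP//B3LYP-D3(BJ)/def2-SVP in the gas phase lies 0.9 kcal/mol over the calculated value and counts as a hit.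

Beyond the saddle point we reach a reaction energy of -56.7 kcal/mol in free energy (harmonic, 1 atm) between the minima at the two ends of the path at ωB97X-D/def2-TZVP//B3LYP-D3(BJ)/def2-SVP in the gas phase.

We ask next what each partner pays in electronic energy for its distortion. The electronic distortion energy of partner A at B3LYP-D3(BJ)/def2-SVP in the gas phase, 3.4 kcal/mol, and that of partner B, 3.0 kcal/mol, are about the same. Set against those figures we have an electronic interaction energy of -12.6 kcal/mol between the two distorted partners at the transition state at B3LYP-D3(BJ)/def2-SVP in the gas phase.

Now we take the geometry of the saddle point, one forming bond at a time. The optimised saddle point has a C2-C7 distance of 2.36 Å at the transition state, beside a C2-C7 distance of 1.53 Å at the product end of the path. The blind forecast of 2.30 Å for C2-C7 at the transition state is 0.06 Å shorter than the calculated value and counts as a hit. At the oxygen end of the dipole, the optimised structure has an O1-C9 distance of 2.41 Å, beside an O1-C9 distance of 1.42 Å at the product end of the path. The blind forecast of 2.15 Å for O1-C9 at the transition state is 0.26 Å shorter than the calculated value.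

Our last question concerns the look of the saddle point as a whole. By bond order is meant the Wiberg bond order in the IAO basis, by charge the IAO charge, at B3LYP-D3(BJ)/def2-SVP. The two new bonds carry a bond order of 0.24 for C2-C7 at the transition state and a bond order of 0.19 for O1-C9. The two bonds drawn double on the left carry a bond order of 1.42 for C2-O4 and a bond order of 1.71 for C7-C9. We can put the new bonds on a common scale. C2-C7 has made 21% of its change in bond order, and O1-C9 has made 17% of its change in bond order. C2-C7 and O1-C9 are about equally far along at the transition state. On average the two forming bonds stand at 19% of their change in bond order at the transition state. The blind forecast that the transition state would be early holds: the saddle point is early.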